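Which bonds change when this nitrile sulfide meets this vinyl carbonate, and how high is the barrier?

Start with the two molecules as drawn, beside what they become: `CCC[C:1]#[N+:9][S-:2].COC(=O)O[CH:3]=[CH2:4]>>CCC[C:1]1=[N:9][S:2][C@@H:3](OC(=O)OC)[CH2:4]1`. The step drawn here, read from left to right, is a 1,3-dipolar cycloaddition of a nitrile sulfide to an alkene.

On the left, the nitrile sulfide is a chain of three atoms, C1, N9 and S2. C1 carries a propyl group and is joined to N9 by a triple bond. N9 bears the formal positive charge and is bonded to S2, which bears the formal negative charge and has no other neighbour. The alkene is methyl vinyl carbonate. Its C3 carries one hydrogen and the oxygen of the carbonate group, whose carbonyl carbon in turn holds a methoxy group. Its other end, C4, is a methylene end with two hydrogens. The substituent of the alkene therefore stands on C3 alone.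

Now the changes. Two bonds form: C1-C4 joins the nitrile carbon to the methylene end, and S2-C3 joins the sulfur to the carbon that holds the carbonate oxygen. C4-C3 drops to a single bond. C1-N9, a triple bond on the left, is a double bond on the right.

The product has a new five-membered ring of C1, N9, S2, C3 and C4, and no formal charges remain. C1 keeps the propyl group, C3 is now a stereocentre bearing the carbonate oxygen and its hydrogen, and C4 is a ring methylene.

On geometries from B3LYP-D3(BJ)/def2-SVP throughout: electronic energies in the gas phase, with barriers from the separated molecules. This step's barrier is 4.2 kcal/mol at B3LYP-D3(BJ)/def2-SVP and 8.2 kcal/mol at B3LYP-D3(BJ)/def2-TZVP: it moves by +4.0 kcal/mol. Its class, 453 steps computed alike, has a median of +3.0 kcal/mol for that change, with eight of ten from +2.2 kcal/mol to +4.1 kcal/mol: this step lies inside that span. For a next step of this class computed alike: add the class's median to the barrier at B3LYP-D3(BJ)/def2-SVP and allow for 1.1 kcal/mol: so near the sum came to the barrier at B3LYP-D3(BJ)/def2-TZVP in eight of ten or more of these steps. This step's own sum, 7.2 kcal/mol, misses its barrier at B3LYP-D3(BJ)/def2-TZVP by 1.0 kcal/mol: within the allowance.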